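Starting from the drawing: `O=[N+]([O-])c1ccc(-[n:2]2[c:6](=O)[o:3][c:7](-c3ccccc3)[n:8]2)cc1>>O=[C:6]=[O:3].O=[N+]([O-])c1ccc([N-:2][N+:8]#[C:7]c2ccccc2)cc1`. On the reacting ring, N2 carries a phenyl ring with a nitro group para to N2, C7 carries an unsubstituted phenyl ring, and C6 carries a carbonyl oxygen. N8 has no substituent; it sits between N2 and C7 and is bonded to both, with a double bond drawn to C7. O3 links C6 and C7, so C6 is bonded to two ring atoms, N2 and O3, and C7 to two ring atoms, O3 and N8. The ring itself has five atoms: two nitrogens, two carbons and one oxygen. There is one reactant and two products, so this is a fragmentation with no partner molecule. Two ring bonds go, the two that tie the carbonyl carbon and the ring oxygen to the rest of the ring: C7-O3 breaks and N2-C6 breaks. That pair of atoms leaves with the carbonyl oxygen as carbon dioxide, and in it C6-O3 rises to a double bond. The remainder is an open chain in which C7-N8 is drawn as a triple bond, N8 bears a formal positive charge and N2 a formal negative charge.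

33 reactions that we have computed ourselves make up a card (the numbers of one class's reactions, counted together) of this reaction's class: each is, as drawn, a loss of carbon dioxide from a 1,3,4-oxadiazol-2(3H)-one to a nitrile imine; these reactions all start from a 1,3,4-oxadiazol-2(3H)-one with a methyl, phenyl or pentafluorophenyl group at position 5 and a carbon-bound group on the nitrogen at position 3. All energies here are electronic, at ωB97M-V/def2-TZVP//B3LYP-D3(BJ)/def2-SVP in the gas phase, and a barrier is measured from the minimum at the reactant end of the path. The card's barriers have a median of 59.2 kcal/mol; eight of ten lie between 57.3 kcal/mol and 60.1 kcal/mol. Tried on its own members, each left out in turn, the median of the others misses the calculated barrier by 0.9 kcal/mol on the mean; 88% of these estimates lie within two kcal/mol. Estimated from the other members alone, this reaction's barrier is 59.2 kcal/mol. The barrier that the calculation finds for this reaction is 58.8 kcal/mol. This reaction's barrier falls inside the span of eight of ten of the card's barriers. The estimate came out 0.4 kcal/mol too high, a miss smaller than the card's mean error of 0.9 kcal/mol. At the saddle point, C7-O3: between 2.27 Å and 2.46 Å in eight of ten of the card's reactions, 2.30 Å by the card's estimate, 2.26 Å in the calculation; N2-C6: between 1.66 Å and 1.78 Å in eight of ten of the card's reactions, 1.76 Å by the card's estimate, 1.80 Å in the calculation.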